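`Br[c:4]1[cH:3][cH:5]o[cH:2]1.N#C/[CH:8]=[CH:6]/C(F)(F)F>>N#C[C@@H:8]1[C@H:5]2O[C@H:2]([C:4](Br)=[CH:3]2)[C@H:6]1C(F)(F)F`

`Br[c:4]1[cH:3][cH:5]o[cH:2]1.N#C/[CH:8]=[CH:6]/Cl>>N#C[C@@H:8]1[C@H:5]2O[C@H:2]([C:4](Br)=[CH:3]2)[C@H:6]1Cl`

Each of the two reactions drawn here, read from left to right, is a Diels-Alder reaction.

Same in both reactions: the diene is a furan ring with bromine on C4, its ring running from the oxygen through C2, C4, C3 and C5 back to the oxygen. The dienophile is an alkene, C8-C6, with a cyano group on C8.

The bond changes are the same too, for the trifluoromethyl member and the chloro member alike. C5-C8 forms and C2-C6 forms, joining the two ends of the diene to the two ends of the dienophile. No bond breaks. C5-C3 and C4-C2 each drop to a single bond, C3-C4 rises to a double bond, and C8-C6 drops to a single bond.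

The one thing changed is the group on C6: a trifluoromethyl group in the trifluoromethyl member, a chlorine atom in the chloro member. C6 is itself a reacting atom, one end of the new C2-C6 bond, so the varied group sits directly on an atom that gains a bond.

Each product is an oxygen-bridged bicycle. C2, C4, C3, C5, C8 and C6 make a six-membered carbon ring, the oxygen bridges C2 and C5, and the ring's one double bond is C3-C4.

No structure is optimised anew for either level: the geometries are those of B3LYP-D3(BJ)/def2-SVP; all barriers here are electronic energies in the gas phase; the zero of both barriers is the separated molecules; no lower barrier is named where the two lie within 1.0 kcal/mol.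

At B3LYP-D3(BJ)/def2-SVP, the trifluoromethyl member has a barrier of 10.7 kcal/mol and the chloro member one of 15.8 kcal/mol: the two lie 5.1 kcal/mol apart, and the trifluoromethyl member has the lower barrier.

For the trifluoromethyl member the barrier at ωB97M-V/def2-TZVP is 14.8 kcal/mol, for the chloro member it is 19.3 kcal/mol; the gap is 4.5 kcal/mol, and the lower barrier is the trifluoromethyl member's.

Going from B3LYP-D3(BJ)/def2-SVP to ωB97M-V/def2-TZVP, the barrier of the trifluoromethyl member moves by +4.1 kcal/mol, that of the chloro member by +3.5 kcal/mol; the gap between the two, counted as the chloro member's barrier less the trifluoromethyl member's, changes from +5.1 kcal/mol to +4.5 kcal/mol, by 0.6 kcal/mol.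

With 3,504 pairs of 3,747 reactions of this class counted, the sizes of the moves have these medians: 6.8 kcal/mol for a barrier, 0.4 kcal/mol for a gap; for eight of ten gaps the move is 0.8 kcal/mol or less; counted over the 2,050 pairs whose gap is called at B3LYP-D3(BJ)/def2-SVP: the same order at ωB97M-V/def2-TZVP in 1,708, the other order in 3, too close to call in 339; the count takes in this pair too.

With a further pair of the class in view, the gap at B3LYP-D3(BJ)/def2-SVP carries over to ωB97M-V/def2-TZVP as it is, within 0.8 kcal/mol in eight cases of ten; a single barrier is another matter: its median move, 6.8 kcal/mol, is at least twice the gap's, 0.4 kcal/mol; none of these numbers says how accurate either level is.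

The gap of this pair moves by 0.6 kcal/mol, which lies within the 0.8 kcal/mol that covers eight cases of ten; the trifluoromethyl member has the lower barrier at B3LYP-D3(BJ)/def2-SVP and at ωB97M-V/def2-TZVP alike: the order holds.

How often such an estimate holds was counted on some computed cases of the class; for further cases it may hold less often.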